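Study note, straight from the drawing: in `[CH2:7]=[N+:5]=[N-:8].COC[CH:9]=[CH2:1]>>COC[C@H:9]1[CH2:7][N:5]=[N:8][CH2:1]1` the methoxymethyl group sits on C9, next to the alkene's methylene end C1, while the other reacting carbon, C7, is the bare methylene end of the diazo partner. As drawn, from left to right, this step is a 1,3-dipolar cycloaddition of a diazo compound to an alkene. On the left stand two molecules. One is diazomethane, `[CH2:7]=[N+:5]=[N-:8]`, with formal plus on its central nitrogen N5 and formal minus on its terminal nitrogen N8. The other is allyl methyl ether, `[CH2:1]=[CH:9]COC`, with a terminal double bond between C9 and C1. On the right stands a single molecule, `COC[CH:9]1[CH2:7][N:5]=[N:8][CH2:1]1`, with a five-membered ring of C7, N5, N8, C1 and C9 and no formal charges. Its new bonds are C7-C9 and N8-C1. The diazo carbon lands on the substituted alkene carbon, and the terminal nitrogen lands on the methylene end. C7-N5 drops to a single bond. C9-C1 drops to a single bond as well. C9 carries a stereo mark in the reaction drawing, but it is not a stereocentre in the product, as only the atom labels tell its ring branches apart.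

Energies, geometries and harmonic frequencies alike come from B3LYP-D3(BJ)/def2-SVP, gas phase; throughout this class two molecules become one; both reaction energies are taken between the separate, relaxed molecules of the two sides, the reactant side's energy being taken off the product side's; free energies are for ideal gases at 298.15 K, each species at 1 atm. This step's reaction energy: -35.4 kcal/mol in electronic energy, -17.4 kcal/mol in free energy; the correction is +18.0 kcal/mol. By itself the entropy term is +13.8 kcal/mol: of two molecules' translation and rotation only one molecule's is left in the product; the remaining +4.2 kcal/mol of the correction comes from zero-point energy and thermal enthalpy. Class aside, over 22,021 computed steps in which two molecules become one, none larger than 28 non-hydrogen atoms, the middle one of the corrections is +18.1 kcal/mol; four in five stay between +16.1 kcal/mol and +19.7 kcal/mol; so a step of no known class is estimated by its electronic reaction energy plus 18.1 kcal/mol, with 2.0 kcal/mol as the margin. The margin is too narrow for some kinds of joining, though, whose correction is only about 15 kcal/mol. The 719 steps counted for this class have their median correction at +18.4 kcal/mol, and four in five of the corrections lie between +17.2 kcal/mol and +19.5 kcal/mol; the step told here stands inside that range. The reaction energy in free energy of a further step of this class is estimated by its electronic reaction energy plus 18.4 kcal/mol, the margin being 1.2 kcal/mol (how far that range reaches from its median); the margins told here describe the correction's spread, not the reaction energy's accuracy. On this step the coarser rule gives -17.3 kcal/mol against -17.4 kcal/mol computed: 0.1 kcal/mol apart, inside the coarser rule's margin of 2.0 kcal/mol. By the class's rule the estimate is -35.4 kcal/mol plus 18.4 kcal/mol, or -17.0 kcal/mol: a gap of 0.4 kcal/mol to the computed -17.4 kcal/mol, inside that rule's margin of 1.2 kcal/mol; the nearer estimate is the coarser one.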